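In `COc1ccc(/[CH:5]=[CH:6]/[CH2:1][O:3][C:7](C(Cl)(Cl)Cl)=[NH:4])cc1>>COc1ccc([C@@H:5]([CH:6]=[CH2:1])[NH:4][C:7](C(Cl)(Cl)Cl)=[O:3])cc1`, a para-methoxyphenyl group and one hydrogen sit on C5, one end of a carbon-carbon double bond, and a trichloromethyl group sits on C7, the carbon of the imidate. The step drawn here, read from left to right, is a [3,3]-sigmatropic rearrangement of an allylic imidate to an amide (the Overman type). The reactant `COc1ccc(/[CH:5]=[CH:6]/[CH2:1][O:3][C:7](=[NH:4])C(Cl)(Cl)Cl)cc1` is a single neutral molecule in which C7 is joined to O3 by a single bond and to N4 by a double bond, with one hydrogen on N4. O3 links C7 to C1, a methylene carbon. C1 is bonded to C6, which bears one hydrogen and is the other end of the double bond to C5, drawn trans. The product `[CH2:1]=[CH:6][C@@H:5]([NH:4][C:7](=[O:3])C(Cl)(Cl)Cl)c1ccc(OC)cc1` is a neutral isomer of the reactant, an amide in which N4 is bonded to C7 and C5. C7 is a carbonyl carbon with O3 as its oxygen. C5 has become a stereocentre, drawn as one configuration, with four different substituents: the aryl group, N4, C6 and hydrogen. C1 is the methylene end of the vinyl group on C5. Between these two structures, N4-C5 forms and O3-C1 breaks. C7-O3 rises to a double bond, and N4-C7 drops to a single bond. C1-C6 rises to a double bond, and C6-C5 drops to a single bond. At the saddle point the reacting atoms N4, C7, O3, C1, C6 and C5 form a ring of six atoms, in a chair shape. The structures are the gas-phase ones throughout, and a solvent model is laid on them in single-point calculations; barriers are told in electronic energy, at B3LYP-D3(BJ)/def2-SVP; as its zero a barrier has the reactant at its lowest located minimum. In the gas phase this step's barrier is 27.9 kcal/mol; in a conductor-like polarizable continuum model of toluene it is 26.2 kcal/mol: a change of -1.7 kcal/mol. Taking the 395 counted steps of the class together, the barrier shifts by a median of -1.0 kcal/mol, in eight of ten steps by -1.7 kcal/mol to -0.2 kcal/mol; this step belongs to those counted and lies at the lower edge of that span. As for a further step of this class, the barrier in the conductor-like model of toluene is estimated as the one in the gas phase less 1.0 kcal/mol, plus or minus 0.8 kcal/mol (so far does the span reach from its median); the margin is on the shift alone, not on how true the continuum model is; at 0.8 kcal/mol the margin is over half of the median's 1.0 kcal/mol: the rule says which way the barrier shifts rather than how far. For the step at hand, 27.9 kcal/mol less 1.0 kcal/mol gives 26.9 kcal/mol, while the conductor-like model of toluene gives 26.2 kcal/mol, a distance of 0.7 kcal/mol, inside the margin; the barrier in the gas phase, left as it is, lies 1.7 kcal/mol from the value computed in the conductor-like model of toluene.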